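The first thought on seeing `COC(=O)[C:2]1=[C:5](C(C)(C)C)[CH2:8][C:9](=[O:4])[CH2:7]1>>COC(=O)[C:2]([C:5](C(C)(C)C)=[CH2:8])=[CH2:7].[C-:9]#[O+:4]` would be that the carbonyl carbon C9 should leave the ring as carbon monoxide. The step drawn here, read from left to right, is a cheletropic loss of carbon monoxide from a cyclic ketone to a diene. The drawing fixes what has to change. In `COC(=O)[C:2]1=[C:5](C(C)(C)C)[CH2:8][C:9](=[O:4])[CH2:7]1` the five-membered ring runs through C2, C5, C8, C9 and C7. C2 bears the ester group and C5 the tert-butyl group, and these two carbons share the ring's double bond. C9 carries O4 and links the methylene carbons C7 and C8. As drawn, C8-C9 and C7-C9 both break. C8-C5 rises to a double bond, C2-C7 rises to a double bond, C9-O4 rises to a triple bond and C5-C2 drops to a single bond. The products are the diene `C=C(C(=C)C(C)(C)C)C(=O)OC` and carbon monoxide, `[C-]#[O+]`.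

The forecaster reasoned that two carbon-carbon single bonds would have to break at once, and that the step would be slow for that reason. It thought the ester group should conjugate with the developing C2-C7 double bond and ease the departure of C9 at that end. The forecaster expected the tert-butyl group on C5 to ease the opening of the ring as well. It concluded that both groups would lower the barrier relative to an unsubstituted ring. The forecaster reasoned that C7-C9, on the ester side, would be the longer of the two breaking bonds, and that C8-C9 would be the shorter. Both should be stretched beyond a normal single bond and should still be partly intact, so the transition state should sit near the middle of the path.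

The calculation takes up the height of the climb first. Barriers are counted from the reactant at its lowest located minimum; unless something else is named they are given in electronic energy, in the gas phase, at ωB97M-V/def2-TZVP//B3LYP-D3(BJ)/def2-SVP. The climb itself comes out as a barrier of 58.7 kcal/mol in electronic energy above the reactant at its lowest located minimum at ωB97M-V/def2-TZVP//B3LYP-D3(BJ)/def2-SVP in the gas phase. The blind forecast of 44.0 kcal/mol for the barrier in electronic energy above the reactant at its lowest located minimum at ωB97M-V/def2-TZVP//B3LYP-D3(BJ)/def2-SVP in the gas phase came out 14.7 kcal/mol too low. For the overall change the calculation has a reaction energy of 27.4 kcal/mol in electronic energy between the separate, relaxed molecules of the two sides at ωB97M-V/def2-TZVP//B3LYP-D3(BJ)/def2-SVP in the gas phase. Along the reaction coordinate, the path has a single stage.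

The geometry comes next. The ring at the start of the path has a C8-C9 distance of 1.53 Å at the reactant end of the path and a C7-C9 distance of 1.52 Å. On the side of C5, the optimised saddle point shows a C8-C9 distance of 2.19 Å at the transition state. The forecast of 2.10 Å for C8-C9 came out 0.09 Å too short, which counts as a hit. On the side of C2, the same structure has a C7-C9 distance of 2.07 Å. The forecast of 2.28 Å for C7-C9 came out 0.21 Å too long. The guess that C7-C9 would be the longer breaking bond did not hold.

The electrons can be followed through two further quantities. The bond orders are of Wiberg's kind, in the IAO basis and the charges are IAO charges, at B3LYP-D3(BJ)/def2-SVP. The two breaking bonds carry a bond order of 0.36 for C8-C9 at the transition state and a bond order of 0.43 for C7-C9. The carbons of the emerging diene show a bond order of 1.46 for C8-C5, a bond order of 1.38 for C2-C7 and a bond order of 1.32 for C5-C2. The departing carbonyl unit stands at a bond order of 2.27 for C9-O4. The departing carbon C9 carries a charge of 0.39 e on C9 at the reactant end of the path, and then a charge of 0.21 e on C9 at the transition state. The methylene carbon beside C5 has a charge of -0.30 e on C8 at the reactant end of the path, and then a charge of -0.28 e on C8 at the transition state. Its counterpart beside C2 has a charge of -0.30 e on C7 at the reactant end of the path, and then a charge of -0.25 e on C7 at the transition state.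

The bond orders also measure the distance covered. C8-C9 has covered 63% of the way to its product bond order, and C7-C9 has covered 56% of the way to its product bond order. The two breaking bonds have made 60% of their change in bond order on average. On the place of the saddle point along the path, the blind forecast that the transition state would be central holds: the transition state is central.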